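In `CC[C:3]#[N+:7][O-:9].C[C:1](C1CC1)=[CH2:2]>>CC[C:3]1=[N:7][O:9][C@@:1](C)(C2CC2)[CH2:2]1`, the bonds to be made are C3-C2 and O9-C1. Of the bonds already present, C2-C1 drops to a single bond, and C3-N7, drawn triple on the left, is drawn double on the right. Read off the labels, the oxygen end of the left-hand molecule goes to the alkene carbon C1, which bears the methyl and cyclopropyl groups, and C3, which bears the ethyl group, goes to the methylene end C2. The formal charges on N7 and O9 are gone from the drawn product. As drawn, from left to right, this step is a 1,3-dipolar cycloaddition of a nitrile oxide to an alkene.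

At the saddle point the reacting atoms form a ring of five atoms. That saddle point and the minima on both sides were optimised at B3LYP-D3(BJ)/def2-SVP, and each further level here is a single point on those geometries. How high is the barrier, what is the reaction energy, and how far do these numbers differ from level to level? The setting, unless another is named: electronic energy, B3LYP-D3(BJ)/def2-SVP, the gas phase, with a barrier measured from the separated molecules. The step has a barrier of 8.1 kcal/mol at B3LYP-D3(BJ)/def2-SVP in the gas phase, in electronic energy, above the separated molecules. The reaction as a whole shows a reaction energy of -46.6 kcal/mol at B3LYP-D3(BJ)/def2-SVP in the gas phase, in electronic energy, between the separate, relaxed molecules of the two sides.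

The basis set comes up for change to begin with, in B3LYP-D3(BJ)/def2-TZVP. On those same geometries the step has a barrier of 10.9 kcal/mol at B3LYP-D3(BJ)/def2-TZVP//B3LYP-D3(BJ)/def2-SVP in the gas phase, in electronic energy, above the separated molecules. For the reaction the calculation returns a reaction energy of -40.9 kcal/mol at B3LYP-D3(BJ)/def2-TZVP//B3LYP-D3(BJ)/def2-SVP in the gas phase, in electronic energy, between the separate, relaxed molecules of the two sides. Set against B3LYP-D3(BJ)/def2-SVP, B3LYP-D3(BJ)/def2-TZVP//B3LYP-D3(BJ)/def2-SVP raises the barrier, counted from the separated molecules, by 2.8 kcal/mol; both barriers are in electronic energy in the gas phase.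

Next, PBE0-D3(BJ)/def2-SVP puts another functional on the basis set of the geometry's own level. The step then has a barrier of 8.7 kcal/mol at PBE0-D3(BJ)/def2-SVP//B3LYP-D3(BJ)/def2-SVP in the gas phase, in electronic energy, above the separated molecules, and the reaction shows a reaction energy of -53.1 kcal/mol at PBE0-D3(BJ)/def2-SVP//B3LYP-D3(BJ)/def2-SVP in the gas phase, in electronic energy, between the separate, relaxed molecules of the two sides. Set against B3LYP-D3(BJ)/def2-SVP, PBE0-D3(BJ)/def2-SVP//B3LYP-D3(BJ)/def2-SVP moves the barrier, counted from the separated molecules, by 0.6 kcal/mol: the two values count as about the same; both barriers are in electronic energy in the gas phase.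

Two levels share a basis set of their own, M06-2X/6-311+G(d,p) and ωB97X-D/6-311+G(d,p). The former yields a barrier of 13.6 kcal/mol at M06-2X/6-311+G(d,p)//B3LYP-D3(BJ)/def2-SVP in the gas phase, in electronic energy, above the separated molecules, along with a reaction energy of -51.4 kcal/mol at M06-2X/6-311+G(d,p)//B3LYP-D3(BJ)/def2-SVP in the gas phase, in electronic energy, between the separate, relaxed molecules of the two sides. Set against B3LYP-D3(BJ)/def2-SVP, M06-2X/6-311+G(d,p)//B3LYP-D3(BJ)/def2-SVP raises the barrier, counted from the separated molecules, by 5.5 kcal/mol; both barriers are in electronic energy in the gas phase. The latter yields a barrier of 13.1 kcal/mol at ωB97X-D/6-311+G(d,p)//B3LYP-D3(BJ)/def2-SVP in the gas phase, in electronic energy, above the separated molecules, along with a reaction energy of -49.6 kcal/mol at ωB97X-D/6-311+G(d,p)//B3LYP-D3(BJ)/def2-SVP in the gas phase, in electronic energy, between the separate, relaxed molecules of the two sides. Set against B3LYP-D3(BJ)/def2-SVP, ωB97X-D/6-311+G(d,p)//B3LYP-D3(BJ)/def2-SVP raises the barrier, counted from the separated molecules, by 5.0 kcal/mol; both barriers are in electronic energy in the gas phase.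

There remains ωB97M-V/def2-TZVP, which has the basis set of the second level in this series. On the same geometries the step has a barrier of 12.9 kcal/mol at ωB97M-V/def2-TZVP//B3LYP-D3(BJ)/def2-SVP in the gas phase, in electronic energy, above the separated molecules, with a reaction energy of -52.5 kcal/mol at ωB97M-V/def2-TZVP//B3LYP-D3(BJ)/def2-SVP in the gas phase, in electronic energy, between the separate, relaxed molecules of the two sides. Set against B3LYP-D3(BJ)/def2-SVP, ωB97M-V/def2-TZVP//B3LYP-D3(BJ)/def2-SVP raises the barrier, counted from the separated molecules, by 4.8 kcal/mol; both barriers are in electronic energy in the gas phase.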